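`[N-:9]=[N+:3]=[O:2].C/[CH:8]=[CH:6]/C1OCCO1`

Look at O2-C8 and N9-C6, the two bonds to be made, in `[N-:9]=[N+:3]=[O:2].C/[CH:8]=[CH:6]/C1OCCO1>>C[C@H:8]1[O:2][N:3]=[N:9][C@@H:6]1C1OCCO1`. The step drawn here, read from left to right, is a 1,3-dipolar cycloaddition of nitrous oxide to an alkene. What are you starting from? On the left stands `[N-:9]=[N+:3]=[O:2]`, nitrous oxide, an open chain of three atoms: terminal N9 with a negative formal charge, central N3 with a positive one, and terminal O2, with a double bond on each side of N3. Its partner is `C/[CH:8]=[CH:6]/C1OCCO1`, an alkene with its double bond between C8 and C6. C8 carries a methyl group and one hydrogen. C6 carries one hydrogen and a five-membered ring of three carbons and two oxygens, attached through the carbon that stands between the two oxygens. The methyl group and that ring lie trans across the double bond as drawn. And on the right? You find one molecule, `C[C@H:8]1[O:2][N:3]=[N:9][C@@H:6]1C1OCCO1`, with a new five-membered ring running O2, N3, N9, C6, C8, a double bond between N3 and N9, and stereocentres at C8 and C6. O2-C8 forms at the methyl-bearing carbon, and N9-C6 forms at the carbon bearing the other ring. What gives way? O2-N3 drops to a single bond, C8-C6 drops to a single bond, and the two formal charges are gone. Both levels are run on one set of geometries, from B3LYP-D3(BJ)/def2-SVP; a reaction energy is the difference between the separate, relaxed molecules of the two sides; electronic energies in the gas phase are used throughout. This step's reaction energy reads -10.9 kcal/mol at B3LYP-D3(BJ)/def2-SVP and -6.4 kcal/mol at B3LYP-D3(BJ)/def2-TZVP; the shift is +4.5 kcal/mol. In this class, with 284 steps counted, the median shift is +4.0 kcal/mol, with eight of ten between +3.4 kcal/mol and +4.7 kcal/mol; this step, one of those counted, lies inside that span. As to a further step of the class, add 4.0 kcal/mol to the value at B3LYP-D3(BJ)/def2-SVP, and the result estimates that step's reaction energy at B3LYP-D3(BJ)/def2-TZVP, give or take 0.7 kcal/mol (how far that span reaches from its median); the margin tells how well the one level can stand in for the other in this class, not how accurate either is. Worked on this step, -10.9 kcal/mol plus 4.0 kcal/mol makes -6.9 kcal/mol; the calculation at B3LYP-D3(BJ)/def2-TZVP has -6.4 kcal/mol, 0.5 kcal/mol away, inside the margin; the rule aside, 4.5 kcal/mol separates the value at B3LYP-D3(BJ)/def2-SVP from the value at B3LYP-D3(BJ)/def2-TZVP.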